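In `CS[CH:1]=[C:4]=O.CC(C)(C)OC[CH:7]=[O:6]>>CS[C@H:1]1[C:4](=O)[O:6][C@@H:7]1COC(C)(C)C`, the ketene carries a methylthio group on its terminal carbon C1, and C1 stands next to the central carbon C4, which bears the ketene oxygen. In the aldehyde, C7 is bonded to a methylene group that carries a tert-butoxy group, and O6 is the carbonyl oxygen. As drawn, C1-C7 forms and C4-O6 forms, while C1-C4 drops to a single bond and C7-O6 drops to a single bond. The product holds a four-membered lactone ring.

The step drawn here, read from left to right, is a [2+2] cycloaddition of a ketene with a carbonyl compound to a beta-lactone.

From these structures the forecaster reasoned that the aldehyde was not strongly polarised. It expected a transition state with considerable charge separation and no solvent to stabilise it. The forecaster thought that the bond to the aldehyde carbon would cost the most. The forecaster expected conjugation of the sulfur with the ketene to stabilise the reactant and to raise the barrier. For the reaction energy, the forecaster reasoned that trading two pi bonds for two single bonds should be strongly favourable. It expected the lost conjugation with sulfur and the substituted ring to trim that gain.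

For the numbers that follow, energies are given in electronic energy at ωB97M-V/def2-TZVP//B3LYP-D3(BJ)/def2-SVP in the gas phase, unless something else is named, and a barrier is counted from the separated molecules. The calculation gives a barrier in electronic energy above the separated molecules at ωB97M-V/def2-TZVP//B3LYP-D3(BJ)/def2-SVP in the gas phase that comes to 21.0 kcal/mol. As for the height of this saddle point, the blind forecast of 32.0 kcal/mol for the barrier in electronic energy above the separated molecules at ωB97M-V/def2-TZVP//B3LYP-D3(BJ)/def2-SVP in the gas phase came out 11.0 kcal/mol too high.

The barriers that come next all belong to this one saddle point. Zero-point energy comes first, as a barrier in electronic energy with zero-point energy above the separated molecules at ωB97M-V/def2-TZVP//B3LYP-D3(BJ)/def2-SVP in the gas phase that comes to 22.5 kcal/mol. Enthalpy appears as a barrier in enthalpy above the separated molecules at ωB97M-V/def2-TZVP//B3LYP-D3(BJ)/def2-SVP in the gas phase that comes to 21.9 kcal/mol. Free energy then brings a barrier in free energy (harmonic, 1 atm) above the separated molecules at ωB97M-V/def2-TZVP//B3LYP-D3(BJ)/def2-SVP in the gas phase that comes to 34.7 kcal/mol.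

The treatment of low modes after Grimme places the entropy of each vibration between that of a harmonic oscillator and that of a free rotor, closer to the rotor the softer the vibration, while zero-point energy and enthalpy stay harmonic. This treatment brings a barrier in free energy (low modes after Grimme, 1 atm) above the separated molecules at ωB97M-V/def2-TZVP//B3LYP-D3(BJ)/def2-SVP in the gas phase that comes to 36.1 kcal/mol. The other standard state appears in a barrier in free energy (harmonic, 1 M) above the separated molecules at ωB97M-V/def2-TZVP//B3LYP-D3(BJ)/def2-SVP in the gas phase that comes to 32.8 kcal/mol and in a barrier in free energy (low modes after Grimme, 1 M) above the separated molecules at ωB97M-V/def2-TZVP//B3LYP-D3(BJ)/def2-SVP in the gas phase that comes to 34.2 kcal/mol.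

A second starting point brings a barrier in electronic energy above the complex of the two partners at ωB97M-V/def2-TZVP//B3LYP-D3(BJ)/def2-SVP in the gas phase that comes to 26.1 kcal/mol. Its free-energy counterpart is a barrier in free energy (harmonic, 1 M) above the complex of the two partners at ωB97M-V/def2-TZVP//B3LYP-D3(BJ)/def2-SVP in the gas phase that comes to 28.7 kcal/mol.

The step leads on to the lactone. The path ends with a reaction energy of -26.9 kcal/mol in electronic energy between the minima at the two ends of the path at ωB97M-V/def2-TZVP//B3LYP-D3(BJ)/def2-SVP in the gas phase. The calculation also holds a reaction energy of -24.4 kcal/mol in electronic energy between the minima at the two ends of the path at B3LYP-D3(BJ)/def2-SVP in the gas phase. The two sides show a reaction energy of -33.5 kcal/mol in electronic energy between the separate, relaxed molecules of the two sides at ωB97M-V/def2-TZVP//B3LYP-D3(BJ)/def2-SVP in the gas phase. The blind forecast of -27.0 kcal/mol for the reaction energy in electronic energy between the separate, relaxed molecules of the two sides at ωB97M-V/def2-TZVP//B3LYP-D3(BJ)/def2-SVP in the gas phase came out 6.5 kcal/mol too high.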